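`FC(F)(F)[C:3](C(F)(F)F)=[O+:6][O-:9].Fc1c(F)c(F)c(C[OH:7])c(F)c1F`

Two trifluoromethyl groups sit on C3, which is doubly bonded to O6; O6 bears a formal positive charge and carries O9, which bears a formal negative charge. In the other molecule, O7 carries H7 and a methylene group that links it to a pentafluorophenyl ring. The step as drawn is `FC(F)(F)[C:3](C(F)(F)F)=[O+:6][O-:9].Fc1c(F)c(F)c(C[OH:7])c(F)c1F>>Fc1c(F)c(F)c(C[O:7][C:3](C(F)(F)F)(C(F)(F)F)[O:6][OH:9])c(F)c1F`. As drawn, from left to right, this step is an addition of the O-H bond of a single water or alcohol molecule across a carbonyl oxide, computed in the gas phase. Partner A is `[O-:9][O+:6]=[C:3](C(F)(F)F)C(F)(F)F`, which bears C3, O6 and O9, and partner B is `[OH:7]Cc1c(F)c(F)c(F)c(F)c1F`, which bears H7 and O7. The drawing demands two new bonds, C3-O7 and O9-H7, while O7-H7 breaks and C3-O6 drops to a single bond. Does the path run through one saddle point or through an intermediate? How long are the reacting bonds at the saddle point, and how far has each come? Which partner gives electrons, and what does it cost to bend each partner into shape?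

The path runs in one stage. The path begins with O7-H7 at 0.97 Å at the reactant end of the path. The saddle point, with a single imaginary frequency of 291i cm-1, has 2.00 Å for C3-O7 and 1.58 Å for O9-H7 and 1.04 Å for O7-H7 at the transition state. The path closes with C3-O7 at 1.38 Å at the product end of the path and O9-H7 at 0.98 Å. To follow the bonds between these ends, a scheme is needed: charges are IAO charges and bond orders are Wiberg bond orders in the IAO basis, at B3LYP-D3(BJ)/def2-SVP. The saddle point carries a bond order of 0.33 for C3-O7 at the transition state, a bond order of 0.20 for O9-H7 and a bond order of 0.66 for O7-H7. On average the three forming and breaking bonds stand at 25% of their change in bond order, and the transition state is early. For the two bonds to H7, at the transition state, O9-H7 and O7-H7 are about equally far along.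

The flow of electrons comes next: partner B has given up 0.14 e of charge at the transition state, and partner A has taken up 0.14 e of charge at the transition state. Among the frontier orbitals, the gap from the HOMO of partner A to the LUMO of partner B at B3LYP-D3(BJ)/def2-SVP, 6.8 eV, is larger than the gap from the HOMO of partner B to the LUMO of partner A at B3LYP-D3(BJ)/def2-SVP, 3.3 eV. Energies enter here, and here the level is ωB97M-V/def2-TZVP//B3LYP-D3(BJ)/def2-SVP in the gas phase, energies are told in free energy (harmonic, 1 M) and a barrier is measured from the separated molecules, save where something else is named. What does the bending of each partner cost? The electronic distortion energy of partner B at B3LYP-D3(BJ)/def2-SVP in the gas phase, 5.0 kcal/mol, is smaller than that of partner A, 16.8 kcal/mol. Set against these costs stands an electronic interaction energy of -31.7 kcal/mol between the two distorted partners at the transition state at B3LYP-D3(BJ)/def2-SVP in the gas phase. How high is the climb? The calculation gives a barrier that comes to 7.2 kcal/mol above the separated molecules, in free energy (harmonic, 1 M) at ωB97M-V/def2-TZVP//B3LYP-D3(BJ)/def2-SVP in the gas phase. Where does the step end? It ends with a reaction energy of -47.1 kcal/mol between the separate, relaxed molecules of the two sides, in free energy (harmonic, 1 M) at ωB97M-V/def2-TZVP//B3LYP-D3(BJ)/def2-SVP in the gas phase.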